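`c1ccc([C:2]#[N+:7][S-:9])cc1.COC(=O)CC[C:5]#[CH:3]>>COC(=O)CC[c:5]1[c:2](-c2ccccc2)[n:7][s:9][cH:3]1`

`c1ccc([C:2]#[N+:7][S-:9])cc1.c1cc(C[C:5]#[CH:3])co1>>c1ccc(-[c:2]2[n:7][s:9][cH:3][c:5]2Cc2ccoc2)cc1`

Each of the two reactions drawn here, read from left to right, is a 1,3-dipolar cycloaddition of a nitrile sulfide to an alkyne.

The single change between the (methoxycarbonyl)methyl member and the 3-furyl member lies on the alkyne partner, in the group that gives each member its name. Both alkynes are terminal: C3 carries the hydrogen and C5 carries a methylene carbon. That methylene carbon bears the changed group, which is a methylene with a methyl ester on it in the (methoxycarbonyl)methyl member and a furan ring in the 3-furyl member. The changed group stands one carbon removed from C5: it sits not on an atom that gains a bond but on the atom next to one.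

The other partner is the same molecule in both reactions, benzonitrile sulfide. A phenyl ring sits on C2, C2 is triple-bonded to N7, and N7 is bonded to S9, with a formal plus charge on N7 and a formal minus charge on S9.

Two bonds form, C2-C5 and S9-C3, and no bond is drawn as breaking. C2-N7 and C5-C3, both triple as drawn in the starting molecules, end up as ring bonds. Each product is an isothiazole, a five-membered ring of three carbons, one nitrogen and one sulfur. Going round the ring, the atoms run C2, N7, S9, C3, C5. The phenyl ring stays on C2, the hydrogen stays on C3, and the methylene with the changed group stays on C5.

A barrier means, for both members, the height above the separated molecules; at 1.0 kcal/mol or less a gap counts as too close to call; both levels use one set of geometries, optimised at B3LYP-D3(BJ)/def2-SVP; the numbers compared are electronic energies in the gas phase.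

At B3LYP/def2-SVP one finds a barrier of 20.6 kcal/mol for the (methoxycarbonyl)methyl member and of 19.5 kcal/mol for the 3-furyl member: the two lie 1.1 kcal/mol apart, and the 3-furyl member has the lower barrier.

The barriers at B3LYP-D3(BJ)/def2-SVP are 7.3 kcal/mol for the (methoxycarbonyl)methyl member and 5.9 kcal/mol for the 3-furyl member; the 3-furyl member's is the lower by 1.4 kcal/mol.

The (methoxycarbonyl)methyl member's barrier moves by -13.3 kcal/mol from B3LYP/def2-SVP to B3LYP-D3(BJ)/def2-SVP, the 3-furyl member's by -13.6 kcal/mol: the gap (the 3-furyl member's barrier less the (methoxycarbonyl)methyl member's) goes from -1.1 kcal/mol to -1.4 kcal/mol and so moves by 0.3 kcal/mol.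

Across 343 counted pairs of 273 reactions in this class, a barrier's move has a median size of 7.8 kcal/mol, a gap's move one of 0.3 kcal/mol, and eight of ten gaps move by no more than 0.9 kcal/mol; of the 128 pairs whose gap is called at B3LYP/def2-SVP, the order at B3LYP-D3(BJ)/def2-SVP is the same in 87, the reverse in 10 and too close to call in 31; this pair is one of those counted.

Should a further pair of this class come up, the gap at B3LYP-D3(BJ)/def2-SVP is usually found within 0.9 kcal/mol of the gap at B3LYP/def2-SVP; against a gap's 0.3 kcal/mol, a barrier's own median move is 7.8 kcal/mol: twice as much or more; these numbers are on the change of level alone, not on how true either level is.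

For this pair the gap's move is 0.3 kcal/mol: within the 0.9 kcal/mol that covers eight cases of ten; and the order stands: the lower barrier is the 3-furyl member's at B3LYP/def2-SVP and at B3LYP-D3(BJ)/def2-SVP.

How often such an estimate holds was counted on some computed cases of the class; for further cases it may hold less often.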